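The reaction `C/[N+:2]([O-:6])=[CH:1]/C1CC1.C[C:7]#[C:4]Br>>C[N:2]1[O:6][C:4](Br)=[C:7](C)[C@H:1]1C1CC1` has two new bonds to make, C1-C7 and O6-C4. As drawn, from left to right, this step is a 1,3-dipolar cycloaddition of a nitrone to an alkyne. Nothing is broken outright as drawn: every atom keeps the partners it starts with and gains the new ones.

Two molecules come in. The nitrone `C/[N+:2]([O-:6])=[CH:1]/C1CC1` is built on the C1-N2 double bond. N2 bears a methyl group and O6, and it carries the formal positive charge, while O6, bonded to nothing else, carries the formal negative charge. C1 bears one hydrogen and a cyclopropyl group, a three-membered carbon ring attached through one of its carbons. Across the double bond, the methyl group on N2 and the cyclopropyl group on C1 are drawn trans. The alkyne `C[C:7]#[C:4]Br` is a short chain around the C7-C4 triple bond. C7 bears a methyl group and C4 bears bromine, and neither carbon carries hydrogen. The two ends of the alkyne differ, and the drawing pairs them one way: C7, the methyl end, goes to C1, and C4, the bromine end, goes to O6.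

The C1-N2 double bond drops to a single bond, and the C7-C4 triple bond drops to a double bond. N2-O6 is drawn as a single bond on both sides of the arrow. The product `C[C:7]1=[C:4](Br)[O:6][N:2](C)[C@@H:1]1C1CC1` has one new five-membered ring, running N2, O6, C4, C7, C1, and the formal charges are gone. N2 keeps its methyl group, O6 now bears C4, C4 holds bromine, C7 holds its methyl group, and C1 holds hydrogen and the cyclopropyl group as a defined stereocentre.

Counted from the separated molecules: electronic energies, gas phase, geometries from B3LYP-D3(BJ)/def2-SVP throughout. This step's barrier reads 10.8 kcal/mol at B3LYP-D3(BJ)/def2-SVP and 15.0 kcal/mol at ωB97M-V/def2-TZVP, a move by +4.2 kcal/mol. Over 194 steps of the class, computed alike, that change has a median of +4.8 kcal/mol; its middle eight tenths run from +3.5 kcal/mol to +5.6 kcal/mol: this step lies inside that span. What to allow for on a next step of this class computed alike: 1.3 kcal/mol around the barrier at B3LYP-D3(BJ)/def2-SVP with the class's median added, as in eight of ten or more of these steps. For this step too the sum came within the allowance: 15.6 kcal/mol, 0.6 kcal/mol from its barrier at ωB97M-V/def2-TZVP.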